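`CC(=O)N[C:5](/[CH:8]=[CH:1]/COC[CH:2]=[CH2:7])=[CH2:6]`

C1-C2 and C6-C7 have to be made in `CC(=O)N[C:5](/[CH:8]=[CH:1]/COC[CH:2]=[CH2:7])=[CH2:6]>>CC(=O)N[C:5]1=[CH:8][C@H:1]2COC[C@H:2]2[CH2:7][CH2:6]1`. As drawn, from left to right, this step is an intramolecular Diels-Alder reaction. Each of C1-C8, C5-C6 and C2-C7 drops to a single bond, and C8-C5 rises to a double bond; the drawing has no bond that breaks outright.

The reactant holds three carbon-carbon double bonds. Two of them, C5-C6 and C1-C8, are joined through the single bond C8-C5, and they make up the four-carbon unit C6, C5, C8, C1. C8 and C5 are the inner carbons of that unit. C6 and C1 are its outer carbons, and these take up the new bonds, with C7 and C2 as their partners. The third double bond, C2-C7, ends the chain at the terminal methylene carbon C7. Between C1 and C2 runs a tether of two methylene groups around one ether oxygen, and the two reacting parts therefore belong to one molecule. C5 also bears the nitrogen of an acetamido group, and in the drawn product that carbon stands in the double bond to C8. The drawn product has a six-membered carbocycle fused to a five-membered ring that holds the oxygen. The two rings share C1-C2, and C6-C7 lies in the carbocycle alone.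

The drawing leaves three matters open: where on the path the transition state stands, how high it stands, and how far the forming bonds have changed there. The setting, unless another is named: electronic energy, B3LYP-D3(BJ)/def2-SVP, the gas phase, with a barrier measured from the minimum at the reactant end of the path. The bond orders are of Wiberg's kind, in the IAO basis.

The atoms to watch are C1 with C2, and C6 with C7. 24% into the stretch of the path in which the bonds change, the electronic energy at B3LYP-D3(BJ)/def2-SVP in the gas phase stands at 13.6 kcal/mol above the minimum at the reactant end of the path; C1-C2 is 2.50 Å long (bond order 0.11), C6-C7 is 2.44 Å long (0.16).

Where does the transition state lie? The transition state is reached at 43% of the stretch of the path in which the bonds change. The ring fusion at the saddle point is cis.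

How high does that saddle point stand? The calculation gives a barrier of 17.4 kcal/mol in electronic energy above the minimum at the reactant end of the path at B3LYP-D3(BJ)/def2-SVP in the gas phase, and beside it stands a barrier of 23.1 kcal/mol in electronic energy above the minimum at the reactant end of the path at ωB97M-V/def2-TZVP//B3LYP-D3(BJ)/def2-SVP in the gas phase.

Is the transition state early or late? At the transition state the two forming bonds stand, on average, at 34% of their change in bond order; under 40% counts as early and over 60% as late, so it is early; the per cent of the stretch measures something else, the place on the way. The path has a single stage.

Beyond the saddle point, the bonds to look at are again C1-C2 and C6-C7. 99% into the stretch of the path in which the bonds change, the electronic energy at B3LYP-D3(BJ)/def2-SVP in the gas phase stands at 27.2 kcal/mol below the minimum at the reactant end of the path; C1-C2 is 1.72 Å long (bond order 0.90), C6-C7 is 1.60 Å long (0.97). The point at 99% of that stretch is not the path's end: its energy stands 14.1 kcal/mol above the minimum at the product end of the path. The step comes out with a -41.3 kcal/mol reaction energy in electronic energy between the minima at the two ends of the path at B3LYP-D3(BJ)/def2-SVP in the gas phase.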